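Notes to self on what "the barrier" means for one cycloaddition. Start with the drawings. The diene `Cl[C:3]([CH:6]=[CH2:9])=[CH2:7]` carries a chlorine on C3, an inner carbon; its two ends, C9 and C7, are plain methylene groups. The partner `O=C1C=CC(=O)[CH:2]=[C:8]1F` is a six-membered ring with two carbonyl groups. Its reacting double bond is C2-C8, where C8 bears a fluorine and C2 a hydrogen, and each of these carbons sits next to a carbonyl carbon. Reading across to `O=C1C=CC(=O)[C@H:2]2[CH2:9][CH:6]=[C:3](Cl)[CH2:7][C@@:8]12F`: C9-C2 forms and C7-C8 forms. C9-C6 drops to a single bond, C3-C7 drops to a single bond, C2-C8 drops to a single bond, and C6-C3 rises to a double bond. The reacting atoms make a ring of six atoms at the transition state, and this is the exo one.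

What would one say without a computer? The forecaster reasoned that both carbonyl groups pull electron density out of the reacting double bond, and it reasoned that the fluorine adds an inductive pull. The forecaster thought the chlorine would change the diene's reactivity only slightly. The barrier was therefore expected to be low. For the reaction energy, the forecaster argued that trading two pi bonds for two sigma bonds should release much energy. It reasoned that lost conjugation in the ring and a new quaternary carbon with fluorine should trim that release.

Convention before any energy: what follows is electronic energy at ωB97M-V/def2-TZVP on geometries from B3LYP-D3(BJ)/def2-SVP in the gas phase wherever nothing else is named, with each barrier counted from the separated molecules. For the saddle point the calculation gives a barrier of 18.3 kcal/mol in electronic energy above the separated molecules at ωB97M-V/def2-TZVP//B3LYP-D3(BJ)/def2-SVP in the gas phase. The blind forecast of 15.0 kcal/mol for the barrier in electronic energy above the separated molecules at ωB97M-V/def2-TZVP//B3LYP-D3(BJ)/def2-SVP in the gas phase came out 3.3 kcal/mol too low. On the other side of the hill stands a reaction energy of -46.7 kcal/mol in electronic energy between the separate, relaxed molecules of the two sides at ωB97M-V/def2-TZVP//B3LYP-D3(BJ)/def2-SVP in the gas phase. As for that value, the blind forecast of -30.0 kcal/mol for the reaction energy in electronic energy between the separate, relaxed molecules of the two sides at ωB97M-V/def2-TZVP//B3LYP-D3(BJ)/def2-SVP in the gas phase came out 16.7 kcal/mol too high.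

Now the same saddle point in other kinds of energy. Zero-point energy is the vibrational energy a molecule keeps even in its lowest vibrational state. Going from electronic energy to electronic energy with zero-point energy at B3LYP-D3(BJ)/def2-SVP in the gas phase raises the barrier, counted from the separated molecules, by 1.2 kcal/mol. Next the enthalpy: going from electronic energy to enthalpy at B3LYP-D3(BJ)/def2-SVP in the gas phase moves the barrier, counted from the separated molecules, by 0.6 kcal/mol, which counts as about the same. The free energy is the step to watch: going from electronic energy to free energy (harmonic, 1 atm) at B3LYP-D3(BJ)/def2-SVP in the gas phase raises the barrier, counted from the separated molecules, by 14.7 kcal/mol. That leaves a barrier of 33.1 kcal/mol in free energy (harmonic, 1 atm) above the separated molecules at ωB97M-V/def2-TZVP//B3LYP-D3(BJ)/def2-SVP in the gas phase. With the other treatment of the low modes I get a barrier of 33.6 kcal/mol in free energy (low modes after Grimme, 1 atm) above the separated molecules at ωB97M-V/def2-TZVP//B3LYP-D3(BJ)/def2-SVP in the gas phase. Changing the standard state as well, the number to quote is a barrier of 31.7 kcal/mol in free energy (low modes after Grimme, 1 M) above the separated molecules at ωB97M-V/def2-TZVP//B3LYP-D3(BJ)/def2-SVP in the gas phase.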